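`O=c1o[cH:9][cH:4][cH:2][cH:8]1.Br[CH:3]=[CH2:5]`

The bonds to make are C8-C3 and C9-C5, and the labels sit on the step as drawn: `O=c1o[cH:9][cH:4][cH:2][cH:8]1.Br[CH:3]=[CH2:5]>>O=C1O[C@@H:9]2[CH:4]=[CH:2][C@H:8]1[C@@H:3](Br)[CH2:5]2`. As drawn, from left to right, this step is a Diels-Alder reaction of a 2-pyrone with an alkene. Reading round the pyrone ring from the carbonyl carbon, I meet the ring oxygen, C9, C4, C2 and C8, six ring atoms in all. So C9 is the ring carbon bonded to the ring oxygen, and C8 is the one bonded to the carbonyl carbon. In the alkene, C3 carries the bromine and C5 is the methylene end. The new bonds tie C3 to C8 and C5 to C9. No bond breaks as drawn. C3-C5 drops to a single bond, C8-C2 drops to a single bond, C4-C9 drops to a single bond, and C2-C4 rises to a double bond. In the product, C8, C3, C5, C9, C4 and C2 make a six-membered carbon ring, and the carbonyl carbon and the ring oxygen form a two-atom bridge between C8 and C9.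

The saddle point and the minima on both sides were optimised at B3LYP-D3(BJ)/def2-SVP in gas phase, and every other level in these notes is a single point on those geometries. Still open: how high is the barrier on these structures, what is the reaction energy, and how far do both numbers differ from level to level?

A note to self on the numbers: what follows is electronic energy at B3LYP-D3(BJ)/def2-SVP in the gas phase, with each barrier counted from the separated molecules, wherever nothing else is named. The reference for every shift is a 17.2 kcal/mol barrier at B3LYP-D3(BJ)/def2-SVP in the gas phase, in electronic energy, above the separated molecules. Between the two sides of the step the calculation has a -27.5 kcal/mol reaction energy at B3LYP-D3(BJ)/def2-SVP in the gas phase, in electronic energy, between the separate, relaxed molecules of the two sides.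

What comes out with the dispersion term switched off and the basis set kept? That single point gives a 26.8 kcal/mol barrier at B3LYP/def2-SVP//B3LYP-D3(BJ)/def2-SVP in the gas phase, in electronic energy, above the separated molecules. Beside it stands a -19.0 kcal/mol reaction energy at B3LYP/def2-SVP//B3LYP-D3(BJ)/def2-SVP in the gas phase, in electronic energy, between the separate, relaxed molecules of the two sides. At B3LYP-D3(BJ)/def2-SVP, in electronic energy, the D3(BJ) dispersion term lowers the barrier, counted from the separated molecules, by 9.6 kcal/mol.

The next single point swaps the basis set and comes to a 26.4 kcal/mol barrier at B3LYP/6-31G(d)//B3LYP-D3(BJ)/def2-SVP in the gas phase, in electronic energy, above the separated molecules. The two sides are then separated by a -19.9 kcal/mol reaction energy at B3LYP/6-31G(d)//B3LYP-D3(BJ)/def2-SVP in the gas phase, in electronic energy, between the separate, relaxed molecules of the two sides. Set against B3LYP-D3(BJ)/def2-SVP, B3LYP/6-31G(d)//B3LYP-D3(BJ)/def2-SVP raises the barrier, counted from the separated molecules, by 9.2 kcal/mol; both barriers are in electronic energy in the gas phase.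

Two single points remain, and they share a functional of their own. One of them has a 17.9 kcal/mol barrier at M06-2X/6-31G(d)//B3LYP-D3(BJ)/def2-SVP in the gas phase, in electronic energy, above the separated molecules. Its partner figure is a -34.2 kcal/mol reaction energy at M06-2X/6-31G(d)//B3LYP-D3(BJ)/def2-SVP in the gas phase, in electronic energy, between the separate, relaxed molecules of the two sides. Set against B3LYP-D3(BJ)/def2-SVP, M06-2X/6-31G(d)//B3LYP-D3(BJ)/def2-SVP moves the barrier, counted from the separated molecules, by 0.7 kcal/mol: the two values count as about the same; both barriers are in electronic energy in the gas phase.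

The remaining single point has a 20.9 kcal/mol barrier at M06-2X/def2-TZVP//B3LYP-D3(BJ)/def2-SVP in the gas phase, in electronic energy, above the separated molecules. Next to that comes a -28.4 kcal/mol reaction energy at M06-2X/def2-TZVP//B3LYP-D3(BJ)/def2-SVP in the gas phase, in electronic energy, between the separate, relaxed molecules of the two sides. Set against B3LYP-D3(BJ)/def2-SVP, M06-2X/def2-TZVP//B3LYP-D3(BJ)/def2-SVP raises the barrier, counted from the separated molecules, by 3.7 kcal/mol; both barriers are in electronic energy in the gas phase.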